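Which bonds have to be made and broken in `C[C@@H]1[C@@H](S(C)(=O)=O)[C@H:3]2[N:8]=[N:6][C@:5]1(C)[N:7]=[N:4]2>>C[C@@H]1[C@@H](S(C)(=O)=O)[CH:3]=[N:8][N:6]=[C:5]1C.[N:4]#[N:7]`? The step drawn here, read from left to right, is a retro-Diels-Alder loss of dinitrogen from the bicyclic adduct of an azine and an alkene.

Start with the left side. What kind of skeleton do you see? It is a bicyclic molecule with two bridgehead carbons, C3 and C5, joined by three bridges of two atoms each. Take any two of those bridges with C3 and C5, and you have a six-membered ring. One bridge is N8 and N6, joined by a double bond, with N8 on C3 and N6 on C5. Another is N4 and N7, also joined by a double bond, with N4 on C3 and N7 on C5. The third is a pair of saturated carbons. The one attached to C3 bears a hydrogen and the methylsulfonyl group; the one attached to C5 bears a hydrogen and a methyl group. C3 itself bears a hydrogen, and C5 bears a methyl group.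

Now, which bonds go? C5-N7 breaks, and N4-C3 breaks. Does any bond form between atoms that are apart on the left? None does: the remaining four bonds that change already exist in the reactant, and they change only in order. N7-N4 rises to a triple bond. C5-N6 rises to a double bond, and C3-N8 rises to a double bond. N8-N6 drops to a single bond.

What is new on the right? You have a molecule of dinitrogen, made of N4 and N7, and a single six-membered ring in which C3 bears its hydrogen and C5 its methyl group, each on a carbon-nitrogen double bond. The methylsulfonyl group and the other methyl group stand on the two saturated carbons, and neither carbon has a bond on our list.

Counted from the reactant at its lowest located minimum; in this class one molecule passes through the saddle point; all at B3LYP-D3(BJ)/def2-SVP, geometries and harmonic frequencies too, as an ideal gas at 298.15 K and 1 atm. Added here are the changes in zero-point energy and thermal enthalpy and the entropy term, which is minus the temperature times the change in entropy. A correction of -2.2 kcal/mol leads from 8.6 kcal/mol in electronic energy to 6.4 kcal/mol in free energy. The entropy term alone comes to -0.6 kcal/mol: a single molecule keeps its translation and nearly all its rotation on the way to the saddle point. In the 214 reactions counted for this class the median correction is -2.2 kcal/mol, four in five from -2.4 kcal/mol to -1.9 kcal/mol; here it lies inside that range. What to try on a further reaction of the class: take off 2.2 kcal/mol, allow a margin of 0.3 kcal/mol; at least four cases in five stayed inside that. Here: 6.4 kcal/mol with the median correction, 6.4 kcal/mol by the calculation: 0.0 kcal/mol apart, inside the margin.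

How often such an estimate holds was counted on some computed cases of the class; for further cases it may hold less often.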